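Notes on this one, for later. The forecaster saw the structures, the bonds that change, the level, the medium and the question; it saw none of the calculation's numbers. The step as drawn: `CC(=O)[N-:7]/[N+:6](C)=[N:5]/C(F)(F)F.C[CH:8]=[CH2:4]>>CC(=O)[N:7]1[N:6](C)[N:5](C(F)(F)F)[CH2:4][C@@H:8]1C`. As drawn, from left to right, this step is a 1,3-dipolar cycloaddition of an azimine to an alkene. Partner A is `CC(=O)[N-:7]/[N+:6](C)=[N:5]/C(F)(F)F`, which bears N5, N6 and N7, and partner B is `[CH2:4]=[CH:8]C`, which bears C4 and C8. Reading the drawing: N5 carries the trifluoromethyl group, N6 carries a methyl group and a formal positive charge, and N7 carries the acetyl group and a formal negative charge. N5 and N6 are joined by a double bond, N6 and N7 by a single bond. C8 bears a methyl group and C4 is the methylene end. N5-C4 and N7-C8 form, so a five-membered ring closes.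

The forecaster reasoned that the acetyl group on N7 would delocalize the negative charge and that the trifluoromethyl group on N5 would pull density from that terminus. It concluded that the dipole should be electron-poor and partner B mildly electron-rich, with donation from the alkene into the empty orbital of the dipole as the main interaction. The forecaster argued that C4 should be the exposed nucleophilic end and that it would meet N5, the more electrophilic terminus. N7-C8 would join the methyl-bearing carbon to the less electrophilic, acetylated nitrogen. From this the forecaster expected N5-C4 to be the shorter of the two forming bonds at the transition state, and it guessed a length for each. The forecaster reasoned that trading two pi bonds for two sigma bonds and quenching the charge separation would release a lot of energy, and that the transition state should lie early. It judged that a weakly activated alkene facing this dipole would offer no strong polarization to drive the barrier very low, and it guessed a figure for the barrier from that.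

Now the calculation. The path has a single stage, and the saddle point has a single imaginary frequency of 352i cm-1. This transition state is the exo one, with the reacting atoms in a ring of five.

Geometry comes next. The optimised structure has N5-C4 measuring 2.07 Å at the transition state. The forecast of 2.15 Å for N5-C4 came out 0.08 Å too long, which counts as a hit. The other new bond appears in the same structure as N7-C8 measuring 2.32 Å. The forecast of 2.35 Å for N7-C8 came out 0.03 Å too long, which counts as a hit. For scale, the path ends with N5-C4 measuring 1.46 Å at the product end of the path and N7-C8 measuring 1.48 Å.

Definitions for what comes next: the charges are IAO charges and the bond orders are of Wiberg's kind, in the IAO basis, at B3LYP-D3(BJ)/def2-SVP. The saddle point shows N5-C4 with a bond order of 0.40 at the transition state and N7-C8 with a bond order of 0.31. The remaining ring bonds stand at N5-N6 with a bond order of 1.24, N7-N6 with a bond order of 1.26 and C4-C8 with a bond order of 1.49. N5-C4 has covered 41% of the way to its product bond order, and N7-C8 has covered 32% of the way to its product bond order. The two forming bonds have made 37% of their change in bond order on average. The blind forecast that the transition state would be early holds: the transition state is early.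

On to the electrons. The gap from the HOMO of partner A to the LUMO of partner B at B3LYP-D3(BJ)/def2-SVP, 7.8 eV, is larger than the gap from the HOMO of partner B to the LUMO of partner A at B3LYP-D3(BJ)/def2-SVP, 4.6 eV. Between the two molecules, partner B has given up 0.15 e of charge at the transition state, and partner A has taken up 0.15 e of charge at the transition state. At N5 the calculation sets a charge of -0.38 e on N5 at the reactant end of the path beside a charge of -0.26 e on N5 at the transition state.

Then the energies. Barriers are counted from the separated molecules; unless something else is named they are given in electronic energy, in the gas phase, at ωB97M-V/def2-TZVP//B3LYP-D3(BJ)/def2-SVP. For the step as a whole, the calculation has a -47.4 kcal/mol reaction energy in electronic energy between the separate, relaxed molecules of the two sides at ωB97M-V/def2-TZVP//B3LYP-D3(BJ)/def2-SVP in the gas phase. The cost of reshaping the molecules comes in two parts: the electronic distortion energy of partner A at B3LYP-D3(BJ)/def2-SVP in the gas phase, 17.5 kcal/mol, is larger than that of partner B, 8.3 kcal/mol. Against that cost stands an electronic interaction energy of -17.9 kcal/mol between the two distorted partners at the transition state at B3LYP-D3(BJ)/def2-SVP in the gas phase. The 17.5 kcal/mol of electronic energy to distort partner A, the 8.3 kcal/mol of electronic energy to distort partner B and the electronic interaction energy of -17.9 kcal/mol between them add up to the barrier of 7.9 kcal/mol in electronic energy above the separated molecules at B3LYP-D3(BJ)/def2-SVP in the gas phase. Last comes a barrier in electronic energy above the separated molecules at ωB97M-V/def2-TZVP//B3LYP-D3(BJ)/def2-SVP in the gas phase that comes to 15.7 kcal/mol. The blind forecast of 18.0 kcal/mol for the barrier in electronic energy above the separated molecules at ωB97M-V/def2-TZVP//B3LYP-D3(BJ)/def2-SVP in the gas phase came out 2.3 kcal/mol too high.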